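The forecaster reasoned from the first look that the substituents would set the electronics of this reaction. The reaction is drawn as `CS(=O)(=O)[N:8]=[N+:6]=[N-:3].COB(OC)[C:1]#[CH:5]>>COB(OC)[c:1]1[n:3][n:6][n:8](S(C)(=O)=O)[cH:5]1`. As drawn, from left to right, this step is a 1,3-dipolar cycloaddition of an azide to an alkyne. Partner A is `CS(=O)(=O)[N:8]=[N+:6]=[N-:3]`, which bears N3, N6 and N8, and partner B is `[CH:5]#[C:1]B(OC)OC`, which bears C1 and C5.

On partner A the methylsulfonyl group is attached to N8, and N3 is the bare end of the nitrogen chain. On partner B the dimethoxyboryl group is attached to C1, and C5 carries a hydrogen. Two bonds form, N8-C5 and N3-C1, and the product has a five-membered ring of three nitrogens and two carbons.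

The forecaster reasoned that the methylsulfonyl group would drain density from the azide and, mistakenly, that this would make N8 the electrophilic end, which in an azide is the terminal nitrogen, N3. It likewise mistook N3 for the nucleophilic end, which in an azide is the substituted nitrogen, N8. The empty boron orbital should also withdraw density from the triple bond. The forecaster concluded that both partners would be acceptor-like and that the best donor-acceptor match would be weak. It expected a barrier above the easiest azide-alkyne cases. It also expected that barrier to stay below a plain unactivated pair because the sulfonyl azide should be a hot dipole. Joining two free molecules into one should add a further cost in free energy.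

For the geometry, the forecaster pictured C5 as the exposed end of the alkyne. It expected N8-C5 to be the shorter forming bond. It expected N3-C1 to be the longer one because the boryl group on C1 should hold that contact back. It reasoned that both contacts would still stand apart from their final ring lengths. The forecaster judged that the ring would not yet have developed and that the transition state would sit central on the path.

Now to the computed structures. The path has a single stage. Its saddle point has a single imaginary frequency of 412i cm-1. Start with the nitrogen bearing the sulfonyl group, where the optimised structure has N8-C5 measuring 2.08 Å at the transition state. The forecast of 2.15 Å for N8-C5 proved 0.07 Å too long, which counts as a hit. At the boron end of the alkyne, the saddle point has N3-C1 measuring 2.25 Å. The forecast of 2.27 Å for N3-C1 proved 0.02 Å too long, which counts as a hit. For scale, the finished ring has N8-C5 measuring 1.36 Å at the product end of the path and N3-C1 measuring 1.38 Å.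

With the geometry in hand, the cost comes next, and here the level is ωB97M-V/def2-TZVP//B3LYP-D3(BJ)/def2-SVP in the gas phase, energies are told in free energy (low modes after Grimme, 1 atm) and a barrier is measured from the separated molecules, save where something else is named. First the orbitals of the separate partners. The gap from the HOMO of partner A to the LUMO of partner B at B3LYP-D3(BJ)/def2-SVP, 7.8 eV, is larger than the gap from the HOMO of partner B to the LUMO of partner A at B3LYP-D3(BJ)/def2-SVP, 5.6 eV. Bending each partner into shape is the next item on the bill. The electronic distortion energy of partner B at B3LYP-D3(BJ)/def2-SVP in the gas phase, 5.4 kcal/mol, is smaller than that of partner A, 23.1 kcal/mol. The bill then closes with the contact between the bent partners. The 23.1 kcal/mol of electronic energy to distort partner A, the 5.4 kcal/mol of electronic energy to distort partner B and the electronic interaction energy of -17.3 kcal/mol between them add up to the barrier of 11.2 kcal/mol in electronic energy above the separated molecules at B3LYP-D3(BJ)/def2-SVP in the gas phase.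

Turning to free energy, the calculation has a barrier that comes to 31.8 kcal/mol in free energy (low modes after Grimme, 1 atm) above the separated molecules at ωB97M-V/def2-TZVP//B3LYP-D3(BJ)/def2-SVP in the gas phase. The blind forecast of 25.0 kcal/mol for the barrier in free energy (low modes after Grimme, 1 atm) above the separated molecules at ωB97M-V/def2-TZVP//B3LYP-D3(BJ)/def2-SVP in the gas phase proved 6.8 kcal/mol too low. For the step as a whole, the calculation has a -44.7 kcal/mol reaction energy in free energy (low modes after Grimme, 1 atm) between the separate, relaxed molecules of the two sides at ωB97M-V/def2-TZVP//B3LYP-D3(BJ)/def2-SVP in the gas phase.

How far have the bonds come at the saddle point? By bond order is meant the Wiberg bond order in the IAO basis, by charge the IAO charge, at B3LYP-D3(BJ)/def2-SVP. Across the contact, partner A has taken up 0.04 e of charge at the transition state, and partner B has given up 0.04 e of charge at the transition state. The new bonds stand at an N8-C5 bond order of 0.33 at the transition state and an N3-C1 bond order of 0.29. The old framework has an N8-N6 bond order of 1.37, an N6-N3 bond order of 2.17 and a C5-C1 bond order of 2.49. The structure has a synchronicity of 0.93 at the transition state. Of the stretching of the two forming bonds in the imaginary mode, N8-C5 makes up 50%. Along the way to the ring, N8-C5 has covered 26% of the way to its product bond order at the transition state, and N3-C1 has covered 23% of the way to its product bond order. The two forming bonds have made 24% of their change in bond order on average. The blind forecast that the transition state would be central does not hold: this is an early transition state.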